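In the diene `FC(F)(F)/[CH:1]=[CH:9]/[CH:6]=[CH2:4]` the trifluoromethyl group sits on C1, one terminus of the four-carbon chain, and the other terminus, C4, is an unsubstituted methylene end. In the alkene `CO/[CH:7]=[CH:8]/[N+](=O)[O-]` the methoxy group stands on C7 and the nitro group on C8. The product `CO[C@H:7]1[CH2:4][CH:6]=[CH:9][C@H:1](C(F)(F)F)[C@@H:8]1[N+](=O)[O-]` joins the methylene end to the carbon that bears the methoxy group, and the carbon with the trifluoromethyl group to the carbon with the nitro group. Two bonds form, C4-C7 and C1-C8. Within the diene, C4-C6 drops to a single bond, C9-C1 drops to a single bond, and C6-C9 rises to a double bond. In the alkene, C7-C8 drops to a single bond. The product is a cyclohexene that carries three substituents on neighbouring ring carbons. At the saddle point the reacting atoms form a ring of six atoms, and the approach is endo. The saddle point and the minima on both sides were optimised at B3LYP-D3(BJ)/def2-SVP; each further level enters as a single point on those structures.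

How high is the barrier of this step, and how does the number depend on the level that evaluates it? A convention is needed before any energy is quoted: energies are given in electronic energy at B3LYP-D3(BJ)/def2-SVP in the gas phase, unless something else is named, and a barrier is counted from the separated molecules. The shifts are taken in the order of the basis sets attached to the second method. On the optimised structures, going from B3LYP-D3(BJ)/def2-SVP to ωB97X-D/6-311+G(d,p)//B3LYP-D3(BJ)/def2-SVP, in electronic energy in the gas phase, raises the barrier, counted from the separated molecules, by 7.9 kcal/mol. With the other basis set, going from B3LYP-D3(BJ)/def2-SVP to ωB97X-D/def2-TZVP//B3LYP-D3(BJ)/def2-SVP, in electronic energy in the gas phase, raises the barrier, counted from the separated molecules, by 10.3 kcal/mol. What, then, are the barriers themselves at the three levels? Keeping the structures of the saddle point and of the minima on both sides as B3LYP-D3(BJ)/def2-SVP gave them, the barrier in electronic energy above the separated molecules in the gas phase is 16.3 kcal/mol at B3LYP-D3(BJ)/def2-SVP, 24.2 kcal/mol at ωB97X-D/6-311+G(d,p) and 26.6 kcal/mol at ωB97X-D/def2-TZVP.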